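`C1CC1[N+:7](=[CH2:9])[O-:3].O=C(C(F)(F)F)[CH:6]=[CH2:1]`

Before any barrier is quoted, what changes in the molecules? Five atoms form the ring in which the bonds change: C9, N7 and O3 of `[CH2:9]=[N+:7]([O-:3])C1CC1`, and C6 and C1 of `[CH2:1]=[CH:6]C(=O)C(F)(F)F`. C9-C6 forms and O3-C1 forms, which closes the ring of `O=C([C@@H:6]1[CH2:1][O:3][N:7](C2CC2)[CH2:9]1)C(F)(F)F`. C9-N7 drops to a single bond, and C6-C1 drops to a single bond. In the calculation the saddle point is exo, with the ketone's carbonyl group s-cis to the reacting C6-C1 double bond.

How high is the barrier? That question is incomplete until two others are put. Which kind of energy is meant? And from where is the climb counted? A convention comes first: energies are given in electronic energy at ωB97M-V/def2-TZVP//B3LYP-D3(BJ)/def2-SVP in the gas phase, unless something else is named, and a barrier is counted from the separated molecules. Within that convention the saddle point stands for a 5.4 kcal/mol barrier in electronic energy above the separated molecules at ωB97M-V/def2-TZVP//B3LYP-D3(BJ)/def2-SVP in the gas phase.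

What does the vibrational ground state do to this? Computed frequencies lead to a 7.1 kcal/mol barrier in electronic energy with zero-point energy above the separated molecules at ωB97M-V/def2-TZVP//B3LYP-D3(BJ)/def2-SVP in the gas phase. What comes with thermal terms? The next kind is a 6.6 kcal/mol barrier in enthalpy above the separated molecules at ωB97M-V/def2-TZVP//B3LYP-D3(BJ)/def2-SVP in the gas phase. How large is the step to free energy? For the same saddle point the calculation finds a 19.7 kcal/mol barrier in free energy (harmonic, 1 atm) above the separated molecules at ωB97M-V/def2-TZVP//B3LYP-D3(BJ)/def2-SVP in the gas phase. Do the softest vibrations matter to that figure? Treated otherwise, they yield a 20.8 kcal/mol barrier in free energy (low modes after Grimme, 1 atm) above the separated molecules at ωB97M-V/def2-TZVP//B3LYP-D3(BJ)/def2-SVP in the gas phase. And at which concentration are the two partners taken? The standard state of a free energy for dissolved species is a reference concentration of one mole per litre, in place of the reference pressure of an ideal gas. With that reference the harmonic value is a 17.8 kcal/mol barrier in free energy (harmonic, 1 M) above the separated molecules at ωB97M-V/def2-TZVP//B3LYP-D3(BJ)/def2-SVP in the gas phase, and the one with the other treatment of low modes is an 18.9 kcal/mol barrier in free energy (low modes after Grimme, 1 M) above the separated molecules at ωB97M-V/def2-TZVP//B3LYP-D3(BJ)/def2-SVP in the gas phase.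

Now the second question. From where else can the climb be counted, once the two molecules have met? With the other starting point the optimised structures lead to an 8.8 kcal/mol barrier in electronic energy above the complex of the two partners at ωB97M-V/def2-TZVP//B3LYP-D3(BJ)/def2-SVP in the gas phase. What is the free energy from that same starting point? It comes out as a 10.5 kcal/mol barrier in free energy (harmonic, 1 atm) above the complex of the two partners at ωB97M-V/def2-TZVP//B3LYP-D3(BJ)/def2-SVP in the gas phase. How far apart do the two starting points lie at the level of the geometries themselves? There, counted from the complex of the two partners the barrier in electronic energy at B3LYP-D3(BJ)/def2-SVP in the gas phase is 6.3 kcal/mol higher than counted from the separated molecules. One caution: in a basis of this size each partner borrows the other's basis functions once the two are close, which lowers the complex and the transition state by a few kcal/mol against the separated molecules (basis-set superposition).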